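A hydroxyl group on a methyl carbon and an aldehyde group on a carbon with four carbon neighbours are the reacting ends of the step as drawn: `[CH3:8][OH:1].COC(OC)C(C)(C)[CH:9]=[O:6]>>[CH2:8]=[O:1].COC(OC)C(C)(C)[CH2:9][OH:6]`. As drawn, from left to right, this step is an uncatalysed transfer of two hydrogens from an alcohol to a carbonyl group. The alcohol, `[CH3:8][OH:1]`, is methanol: C8 carries H8 and two other hydrogens and is bonded to O1, and O1 carries H1. The carbonyl compound, `COC(OC)C(C)(C)[CH:9]=[O:6]`, is an aldehyde with seven carbons and three oxygens: C9 carries one hydrogen and is doubly bonded to O6. Besides C9, the carbon next to it carries two methyl groups and a dimethoxymethyl group, whose acetal carbon holds two methoxy groups and one hydrogen and stands two bonds from C9. Neither reactant carries a formal charge, and neither contains a ring. None of the bonds in the methyl or methoxy groups changes, and no carbon-carbon bond forms or breaks. Two hydrogens pass from methanol to the aldehyde, H8 from carbon to carbon and H1 from oxygen to oxygen. At carbon, H8-C8 breaks and H8-C9 forms. At oxygen, O1-H1 breaks and H1-O6 forms. Two bonds between carbon and oxygen change as well: C8-O1 rises to a double bond, and C9-O6 drops to a single bond. The products are formaldehyde, `[CH2:8]=[O:1]`, in which C8 retains two hydrogens, and a primary alcohol, `COC(OC)C(C)(C)[CH2:9][OH:6]`, in which C9 now bears the former H8 beside its original hydrogen and O6 bears the former H1. The geometries come from B3LYP-D3(BJ)/def2-SVP; the barriers, electronic energies in the gas phase, count from the separated molecules. 18.9 kcal/mol at B3LYP-D3(BJ)/def2-SVP, 25.8 kcal/mol at B3LYP-D3(BJ)/def2-TZVP: this step's barrier moves by +6.9 kcal/mol between the two. That move has a median of +5.5 kcal/mol in its class (92 steps computed alike) and runs from +4.6 kcal/mol to +6.2 kcal/mol in eight of ten: this step lies over the upper end of that span. For a next step of this class computed alike: add the class's median to the barrier at B3LYP-D3(BJ)/def2-SVP and allow for 0.9 kcal/mol: in eight of ten or more of these steps the sum lay that near the barrier at B3LYP-D3(BJ)/def2-TZVP. For this step the sum is 24.4 kcal/mol and the barrier at B3LYP-D3(BJ)/def2-TZVP 25.8 kcal/mol: 1.4 kcal/mol apart, outside the allowance; with nothing added the two barriers lie 6.9 kcal/mol apart; this step is itself among the 92 steps counted.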